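`C[N:6]=[N+:2]=[N-:4].c1coc([C:1]#[CH:5])n1>>C[n:6]1[n:2][n:4][c:1](-c2ncco2)[cH:5]1`

`C[N:6]=[N+:2]=[N-:4].Clc1cccc([C:1]#[CH:5])c1>>C[n:6]1[n:2][n:4][c:1](-c2cccc(Cl)c2)[cH:5]1`

Each of the two reactions drawn here, read from left to right, is a 1,3-dipolar cycloaddition of an azide to an alkyne.

The oxazol-2-yl member and the 3-chlorophenyl member share one azide, methyl azide. Its methyl group sits on N6, N2 is the central nitrogen and N4 the terminal one. The partner in each case is a terminal alkyne, with C5 as the end carbon bearing hydrogen and C1 as the inner carbon bearing the substituent. In both members two bonds form: N6-C5 and N4-C1. Nothing is severed in the drawing; N6-N2, N2-N4 and C5-C1 persist as connections inside the new ring. The one group that is changed stands directly on C1, an atom that takes up a new bond. In the oxazol-2-yl member it is an oxazole ring of five atoms, among them one oxygen and one nitrogen, joined to C1 through the carbon that lies between these two heteroatoms. In the 3-chlorophenyl member it is a benzene ring joined to C1, with chlorine meta to that link. Each product is a triazole: a five-membered ring of N6, N2, N4, C1 and C5, with methyl on N6, hydrogen on C5 and the member's group on C1.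

Either member's barrier starts from the separated molecules; both levels are asked on one set of geometries, optimised at B3LYP-D3(BJ)/def2-SVP; every barrier below is an electronic energy in the gas phase; no lower barrier is named where the two lie within 1.0 kcal/mol.

At B3LYP-D3(BJ)/def2-SVP the calculation gives 13.6 kcal/mol for the oxazol-2-yl member and 14.7 kcal/mol for the 3-chlorophenyl member; between the two lies a gap of 1.1 kcal/mol, the oxazol-2-yl member being the lower.

For the oxazol-2-yl member the barrier at ωB97M-V/def2-TZVP is 18.5 kcal/mol, for the 3-chlorophenyl member it is 20.1 kcal/mol; the gap is 1.6 kcal/mol, and the lower barrier is the oxazol-2-yl member's.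

The change from B3LYP-D3(BJ)/def2-SVP to ωB97M-V/def2-TZVP moves the oxazol-2-yl member's barrier by +4.9 kcal/mol and the 3-chlorophenyl member's by +5.4 kcal/mol; the gap between the two, counted as the 3-chlorophenyl member's barrier less the oxazol-2-yl member's, changes from +1.1 kcal/mol to +1.6 kcal/mol, by 0.5 kcal/mol.

Over 420 counted pairs, made of 327 reactions of this class, a barrier's move has a median size of 6.0 kcal/mol, a gap's move one of 0.4 kcal/mol, and eight of ten gaps move by no more than 0.7 kcal/mol; 226 of the pairs have a gap that is called at B3LYP-D3(BJ)/def2-SVP: at ωB97M-V/def2-TZVP the order is kept in 192 of these, turned round in 1 and too close to call in 33; this pair is among those counted.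

Where a further pair of the class comes in, the estimate of the gap at ωB97M-V/def2-TZVP is the gap at B3LYP-D3(BJ)/def2-SVP, to within 0.7 kcal/mol in eight cases of ten; against a gap's 0.4 kcal/mol, a barrier's own median move is 6.0 kcal/mol: twice as much or more; these numbers leave aside how near either level comes to the truth.

For this pair the gap's move is 0.5 kcal/mol: within the 0.7 kcal/mol of eight in ten; the order of the two holds, with the oxazol-2-yl member the lower at B3LYP-D3(BJ)/def2-SVP as at ωB97M-V/def2-TZVP.

How often such an estimate holds was counted on some computed cases of the class; for further cases it may hold less often.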